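`C[S:3]Cc1cccc(F)c1.COC(=O)[CH2:9][Cl:8]`

S3-C9 forms and C9-Cl8 breaks, and we write both into the reaction as drawn: `C[S:3]Cc1cccc(F)c1.COC(=O)[CH2:9][Cl:8]>>COC(=O)[CH2:9][S@+:3](C)Cc1cccc(F)c1.[Cl-:8]`. The sulfur carries a positive charge at the product end and the chlorine leaves as an anion. As drawn, from left to right, this step is a bimolecular alkylation of a sulfide by an alkyl halide to a sulfonium salt.

We have one saddle point between those two ends, and now we ask what we mean by its barrier. How high is it? Which kind of energy do we quote it in? And from which starting point do we count?

We fix the convention: unless something else is named, an energy here is an electronic energy at ωB97M-V/def2-TZVP on geometries from B3LYP-D3(BJ)/ma-def2-SVP (with p functions on hydrogen) in a conductor-like polarizable continuum model of acetonitrile, and a barrier is counted from the separated molecules; the geometries were optimised in that medium too. For our saddle point the calculation gives a barrier of 19.8 kcal/mol in electronic energy above the separated molecules at ωB97M-V/def2-TZVP//B3LYP-D3(BJ)/ma-def2-SVP (with p functions on hydrogen) in a conductor-like polarizable continuum model of acetonitrile.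

Now we walk from one kind of energy to the next, staying at the same saddle point. With the zero-point motion included, we write a barrier of 20.1 kcal/mol in electronic energy with zero-point energy above the separated molecules at ωB97M-V/def2-TZVP//B3LYP-D3(BJ)/ma-def2-SVP (with p functions on hydrogen) in a conductor-like polarizable continuum model of acetonitrile. Enthalpy comes next, and the board shows a barrier of 20.4 kcal/mol in enthalpy above the separated molecules at ωB97M-V/def2-TZVP//B3LYP-D3(BJ)/ma-def2-SVP (with p functions on hydrogen) in a conductor-like polarizable continuum model of acetonitrile. Free energy brings us to a barrier of 32.0 kcal/mol in free energy (harmonic, 1 atm) above the separated molecules at ωB97M-V/def2-TZVP//B3LYP-D3(BJ)/ma-def2-SVP (with p functions on hydrogen) in a conductor-like polarizable continuum model of acetonitrile.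

The next entry needs a word on soft vibrations. The treatment of low modes after Grimme places each vibration's entropy between that of a harmonic oscillator and that of a free rotor, the softer the vibration, the closer to the rotor, while zero-point energy and enthalpy stay harmonic. With that treatment we reach a barrier of 33.4 kcal/mol in free energy (low modes after Grimme, 1 atm) above the separated molecules at ωB97M-V/def2-TZVP//B3LYP-D3(BJ)/ma-def2-SVP (with p functions on hydrogen) in a conductor-like polarizable continuum model of acetonitrile.

Then we turn to the other standard state, and the board carries a barrier of 30.1 kcal/mol in free energy (harmonic, 1 M) above the separated molecules at ωB97M-V/def2-TZVP//B3LYP-D3(BJ)/ma-def2-SVP (with p functions on hydrogen) in a conductor-like polarizable continuum model of acetonitrile. With the soft vibrations handled as before, the entry is a barrier of 31.5 kcal/mol in free energy (low modes after Grimme, 1 M) above the separated molecules at ωB97M-V/def2-TZVP//B3LYP-D3(BJ)/ma-def2-SVP (with p functions on hydrogen) in a conductor-like polarizable continuum model of acetonitrile.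

All of these count from the separated molecules. The two partners can also form a complex, and that gives us a second zero. Here the calculation has a barrier of 22.7 kcal/mol in electronic energy above the complex of the two partners at ωB97M-V/def2-TZVP//B3LYP-D3(BJ)/ma-def2-SVP (with p functions on hydrogen) in a conductor-like polarizable continuum model of acetonitrile. In the matching free energy we note a barrier of 24.1 kcal/mol in free energy (harmonic, 1 M) above the complex of the two partners at ωB97M-V/def2-TZVP//B3LYP-D3(BJ)/ma-def2-SVP (with p functions on hydrogen) in a conductor-like polarizable continuum model of acetonitrile.

How far apart do the two zeros lie? Counted from the complex of the two partners the barrier in electronic energy at B3LYP-D3(BJ)/ma-def2-SVP (with p functions on hydrogen) in a conductor-like polarizable continuum model of acetonitrile is 4.5 kcal/mol higher than counted from the separated molecules. Keep basis-set superposition in mind: with a double-zeta basis, partners that sit close use each other's basis functions, so the complex and the saddle point both come out a few kcal/mol too low relative to the separated molecules.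

Where does the step lead? The path ends with a -4.2 kcal/mol reaction energy in electronic energy between the minima at the two ends of the path at B3LYP-D3(BJ)/ma-def2-SVP (with p functions on hydrogen) in a conductor-like polarizable continuum model of acetonitrile. The same path shows a 0.0 kcal/mol reaction energy in electronic energy between the minima at the two ends of the path at ωB97M-V/def2-TZVP//B3LYP-D3(BJ)/ma-def2-SVP (with p functions on hydrogen) in a conductor-like polarizable continuum model of acetonitrile.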